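On seeing `C=[C:5](/[N:1]=[CH:7]\[CH3:2])[CH:8]=O`, the forecaster thought of a fragmentation through a ring of reacting atoms. The drawn structures fix what has to change. H2 sits on the methyl carbon C2, which is joined to the imine carbon C7. C7 is doubly bonded to N1, N1 is joined to C5, and C5 carries the formyl carbon C8 as well as a terminal methylene group. In the products, `C=[C:5]=[N:1][CH:7]=[CH2:2]` and `O=[CH2:8]`, the former H2 is found on C8. The bond C8-H2 forms, C2-H2 breaks and C5-C8 breaks. Along the chain between them, C2-C7 rises to a double bond, C7-N1 drops to a single bond and C5-N1 rises to a double bond. The atoms H2, C2, C7, N1, C5 and C8 close the ring of six at the transition state.

The forecaster reasoned that the hydrogen goes to carbon and not to oxygen, so that the lone pairs of the carbonyl oxygen should give no help. It reasoned further that the methyl bond to H2 has only an imine carbon next to it and should therefore be hard to break. The forecaster argued that the cumulated product and the loss of conjugation would make the step cost energy, so that the transition state should lie late on the path. The forecaster pictured the carbon-carbon bond as largely broken before the hydrogen shift is far along. It therefore expected C5-C8 to be strongly stretched, while C2-H2 should be elongated with the hydrogen roughly midway toward C8. On all these grounds the climb was expected to be high.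

Geometry comes before energy. In the optimised reactant the methyl bond shows a C2-H2 distance of 1.10 Å at the reactant end of the path, and at the saddle point the same pair of atoms shows a C2-H2 distance of 1.48 Å at the transition state. For this bond to hydrogen, the forecast of 1.40 Å for C2-H2 came out 0.08 Å too short, which counts as a hit. The partner on the other side of the moving hydrogen shows a C8-H2 distance of 1.30 Å. The bond that releases the formyl carbon starts from a C5-C8 distance of 1.49 Å at the reactant end of the path, and the saddle point has a C5-C8 distance of 2.10 Å at the transition state. The forecast of 2.15 Å for C5-C8 came out 0.05 Å too long, which counts as a hit.

The motion across the saddle point is described by a single imaginary frequency of 1147i cm-1. Within that mode, C2-H2 makes up 51% of the stretching of the three forming and breaking bonds in the imaginary mode, C8-H2 makes up 45% of the stretching of the three forming and breaking bonds in the imaginary mode and C5-C8 makes up 4% of the stretching of the three forming and breaking bonds in the imaginary mode.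

How far have the bonds come? A convention is needed here: by bond order is meant the Wiberg bond order in the IAO basis, by charge the IAO charge, at B3LYP-D3(BJ)/def2-SVP. For the two bonds to the hydrogen, C2-H2 stands at 62% of its change in bond order at the transition state and C8-H2 stands at 59% of its change in bond order. For the carbon-carbon bond, C5-C8 stands at 67% of its change in bond order. The chain between them has C2-C7 with a bond order of 1.41, C7-N1 with a bond order of 1.41 and C5-N1 with a bond order of 1.56. In the calculation, on average the three forming and breaking bonds stand at 63% of their change in bond order. On the position of the saddle point along the path, the blind forecast that the transition state would be late holds: this is a late transition state.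

What remains is the energy. For all energies, the level is ωB97M-V/def2-TZVP//B3LYP-D3(BJ)/def2-SVP in the gas phase and the energies are given in electronic energy, unless something else is named; a barrier is counted from the minimum at the reactant end of the path. The two ends of the path are separated by a reaction energy of 38.6 kcal/mol in electronic energy between the minima at the two ends of the path at ωB97M-V/def2-TZVP//B3LYP-D3(BJ)/def2-SVP in the gas phase. The climb to the saddle point comes out as a barrier of 78.6 kcal/mol in electronic energy above the minimum at the reactant end of the path at ωB97M-V/def2-TZVP//B3LYP-D3(BJ)/def2-SVP in the gas phase. Against this value, the blind forecast of 52.0 kcal/mol for the barrier in electronic energy above the minimum at the reactant end of the path at ωB97M-V/def2-TZVP//B3LYP-D3(BJ)/def2-SVP in the gas phase came out 26.6 kcal/mol too low.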